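`COC[C:7]1=[CH:4][CH2:2][S:3](=O)(=O)[C@@H:8]1c1ccccc1`

The reactant is a five-membered ring of four carbon atoms and one sulfur atom. S3 bears two oxygen atoms and is bonded in the ring to C2 and C8. C2 is a methylene carbon with C4 as its other ring neighbour. C8 carries a phenyl group and one hydrogen atom, and its other ring neighbour is C7. C7 carries a methoxymethyl group and is joined to C4 by the one double bond of the ring. Each carbon atom bonded to S3 therefore stands next to a carbon atom of that double bond.

With labels on the reacting atoms, the reaction is `COC[C:7]1=[CH:4][CH2:2][S:3](=O)(=O)[C@@H:8]1c1ccccc1>>COC/[C:7]([CH:4]=[CH2:2])=[CH:8]\c1ccccc1.O=[S:3]=O`. The step drawn here, read from left to right, is a cheletropic loss of sulfur dioxide from a 3-sulfolene to a diene. Two bonds break, C2-S3 and C8-S3, and S3 departs with its two oxygen atoms. The carbon atoms C2, C4, C7 and C8 remain a connected chain. In the drawn diene, C2-C4 and C7-C8 are double bonds and C4-C7 is a single bond; the phenyl group stays on C8 and the methoxymethyl group on C7. The drawing leaves open how high the path climbs, where its transition state lies and what energy separates the two ends.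

Energies and bond orders need a convention. Throughout, the level is B3LYP-D3(BJ)/def2-SVP in the gas phase and the energies are given in electronic energy, unless something else is named; a barrier is counted from the minimum at the reactant end of the path. In addition, by bond order is meant the Wiberg bond order in the IAO basis.

The bonds to watch run from S3 to C2 and to C8. For these two, 2% into the stretch of the path in which the bonds change, the electronic energy at B3LYP-D3(BJ)/def2-SVP in the gas phase stands at 5.2 kcal/mol above the minimum at the reactant end of the path; C2-S3 is 1.86 Å long (bond order 0.72), C8-S3 is 1.94 Å long (0.64). Where on the path does the transition state lie? The transition state lies at 49% of the stretch of the path in which the bonds change. How do C2-S3 and C8-S3 stand at that place? 49% into the stretch of the path in which the bonds change, the electronic energy at B3LYP-D3(BJ)/def2-SVP in the gas phase stands at 16.7 kcal/mol above the minimum at the reactant end of the path; C2-S3 is 2.28 Å long (bond order 0.36), C8-S3 is 2.39 Å long (0.29). How high is the barrier? The calculation finds a barrier of 16.7 kcal/mol in electronic energy above the minimum at the reactant end of the path at B3LYP-D3(BJ)/def2-SVP in the gas phase. Beside it stands a barrier of 31.5 kcal/mol in electronic energy above the minimum at the reactant end of the path at ωB97M-V/def2-TZVP//B3LYP-D3(BJ)/def2-SVP in the gas phase. How does the transition state rank by the progress of the bonds? Judged by how far the bond changes have come, the transition state is central. Along the path the bonds change in one stage.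

The remaining point to inspect again concerns S3, C2 and C8. 100% into the stretch of the path in which the bonds change, the electronic energy at B3LYP-D3(BJ)/def2-SVP in the gas phase stands at 6.7 kcal/mol above the minimum at the reactant end of the path; C2-S3 is 2.91 Å long (bond order 0.05), C8-S3 is 2.78 Å long (0.07). At 100% of that stretch the path is not yet at its end: the energy there lies 4.7 kcal/mol above the minimum at the product end of the path. The calculation gives a reaction energy of 2.0 kcal/mol in electronic energy between the minima at the two ends of the path at B3LYP-D3(BJ)/def2-SVP in the gas phase. B3LYP-D3(BJ)/def2-SVP puts this step's reaction energy too low: on the same geometries ωB97M-V/def2-TZVP gives +15.1 kcal/mol.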